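Which groups sit on or next to the reacting atoms? The drawn reaction holds the answer: `COC(=O)[C:3]1=[CH:1][C@@H:5]2C[C@H](c3ccco3)[C@H:7]1[O:8][C:6]2=O>>COC(=O)[C:3]1=[CH:7][C@@H](c2ccco2)C[CH:5]=[CH:1]1.O=[C:6]=[O:8]`. C3 carries the ester group, a methyl ester joined through its carbonyl carbon. C1 carries one hydrogen and is double-bonded to C3. C5 is bonded to C1, to C6 and to a methylene carbon, and it carries one hydrogen. C7 is bonded to C3, to O8 and to a carbon that carries a furan ring, and it also carries one hydrogen. The furan ring is thus attached one atom away from C7, while the methylene carbon stands between that furan-bearing carbon and C5. C6 is a carbonyl carbon, bonded to C5 and O8, with a second oxygen double-bonded to it.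

As drawn, from left to right, this step is a retro-Diels-Alder loss of carbon dioxide from the bicyclic adduct of a 2-pyrone and an alkene.

How is the reactant built? A six-membered carbon ring runs through C3, C1, C5, the methylene carbon, the furan-bearing carbon and C7. C5 and C7 are also linked through C6 and O8, and this link is a lactone bridge. Both carbons are therefore bridgeheads, and three two-atom links join them: C1 with C3, the methylene carbon with the furan-bearing carbon, and C6 with O8.

Which bonds break? C5-C6 breaks and C7-O8 breaks. Each of the two ties one bridgehead to the lactone bridge. No new bond forms between atoms that were apart in the reactant.

What happens to the bonds that remain? C1-C3 drops to a single bond. C5-C1 rises to a double bond, and C3-C7 rises to a double bond. O8-C6 rises to a double bond as well.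

What comes out at the end? C6 leaves with O8 and its carbonyl oxygen as carbon dioxide. The six-membered carbon ring remains, now with two carbon-carbon double bonds, C3-C7 and C5-C1, linked through the single bond C1-C3. The ester group stays on C3, and the furan ring stays on the carbon bonded to C7.

How far along its path does the saddle point of this step lie, and where does that place the step among its like?

How far a bond has come means the share that it has made of its change in Wiberg bond order between the path's two ends; energies are electronic, at B3LYP-D3(BJ)/def2-SVP, in the gas phase, counted from the minimum at the reactant end of the path. The barrier comes to 33.5 kcal/mol, the reaction energy to -6.1 kcal/mol. The saddle point in numbers: C5-C6 1.82 Å (bond order 0.55) and C7-O8 2.16 Å (bond order 0.27).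

At the saddle point the two breaking bonds have come 56% of their way on the mean; its class, 246 steps computed alike, has a median of 54%, with eight of ten from 53% to 55%: this step lies at the upper edge of that span, within a point of its end. Up to a reaction energy of -9.5 kcal/mol, their median, these steps make up the more downhill half, with saddle points at a median of 54%; the other half at 54%: within a point of each other: in this class the two halves do not part; this step is of the less downhill half. Its class beside two others computed alike, in the order of their median reaction energies; each gives that median and the median of how far the bonds have come at the saddle points: 61 steps of the kind a 1,3-dipolar cycloaddition of a nitrile sulfide to a nitrile: -51.8 kcal/mol, 19%; this step's own class, 246 steps: -9.5 kcal/mol, 54%; 46 steps of the kind a five-centre loss of nitrous acid from a nitroalkane: +17.8 kcal/mol, 61%.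

Of every 100 steps of this step's class 0 have the bond in C5-C6's place further along at the saddle point, 100 the one in C7-O8's place, and in 0 the two are level or no call can be made; in this step C7-O8 is the further along. On a next step of this step's class allow for one point to either side of the class's median: eight of ten or more of its steps lie within that.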